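Which bonds change in the step `C[C@:7]1([N+](=O)[O-])[CH2:2][CH:3]=[N:1]1>>C/[C:7]([N+](=O)[O-])=[N:1]\[CH:3]=[CH2:2]`, how far have they come at the transition state, and how high is the barrier?

C2-C7 has to break, and no bond forms as drawn. The reactant is drawn with a four-membered ring. Going round it, N1 is double-bonded to C3, C3 is joined to the methylene carbon C2, C2 is joined to C7, and C7 closes back onto N1. C3 carries one hydrogen. C7 carries a methyl group and a nitro group, and it is drawn as a stereocentre. In the product the atoms form an open chain, with C2 as a terminal methylene carbon and the methyl and nitro groups still on C7. The drawing also demands a shift of the double bonds: C2-C3 rises to a double bond, N1-C7 rises to a double bond, and C3-N1 drops to a single bond.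

As drawn, from left to right, this step is a four-electron ring opening of a 1-azetine.

That leaves several questions. How far has C2-C7 stretched at the transition state? Have the neighbouring ring bonds shifted by then, or does the breaking bond change alone? Does charge gather at either end of the breaking bond, with a nitro group on one of those ends? Where on the path does the transition state lie?

Along the computed path there is C2-C7 measuring 1.56 Å at the reactant end of the path, and then C2-C7 measuring 2.15 Å at the transition state. For the bonding, by bond order is meant the Wiberg bond order in the IAO basis, by charge the IAO charge, at B3LYP-D3(BJ)/def2-SVP. C2-C7 has made 49% of its change in bond order at the transition state, with a C2-C7 bond order of 0.52. The same structure carries a C2-C3 bond order of 1.36, an N1-C7 bond order of 1.34 and a C3-N1 bond order of 1.56.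

Now the two ends of the breaking bond. The methylene end shows C2 with a charge of -0.29 e at the reactant end of the path and C2 with a charge of -0.32 e at the transition state. The end bearing the nitro group shows C7 with a charge of 0.20 e at the reactant end of the path and C7 with a charge of 0.21 e at the transition state.

As for the place on the path, the transition state is central, and along the path the bonds change in one stage.

What remains is the energy of the step. For the figures that come now, unless the sentence names something else, read every energy as free energy (harmonic, 1 atm) at ωB97M-V/def2-TZVP on geometries from B3LYP-D3(BJ)/def2-SVP in the gas phase and every barrier as measured from the reactant at its lowest located minimum. The climb comes out as a 38.7 kcal/mol barrier at ωB97M-V/def2-TZVP//B3LYP-D3(BJ)/def2-SVP in the gas phase, in free energy (harmonic, 1 atm), above the reactant at its lowest located minimum. The step ends with a -4.0 kcal/mol reaction energy at ωB97M-V/def2-TZVP//B3LYP-D3(BJ)/def2-SVP in the gas phase, in free energy (harmonic, 1 atm), between the reactant and the product, each at its lowest located minimum.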